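`COC(OC)c1ccc[n:8][c:7]1[N:2]=[N+:3]=[N-:9]`

The question is which bonds change in this step, between which atoms, and what barrier two kinds of calculation give for it. The azide group sits on C7 of a pyridine ring, bound through N2, and C7 has the ring nitrogen N8 as one neighbour and, as the other, a ring carbon that bears a dimethoxymethyl group: `COC(OC)c1ccc[n:8][c:7]1[N:2]=[N+:3]=[N-:9]>>COC(OC)c1ccc[n:8]2[c:7]1[n:2][n:3][n:9]2`. The step drawn here, read from left to right, is an azide-tetrazole ring closure.

The reactant is a pyridine with two substituents on adjacent ring carbons. Its azide is a chain of three nitrogens: N2 is bound to C7, N3 in the middle bears the formal positive charge, and N9 at the end bears the formal negative charge and is bound to N3 alone. N8 has C7 and one ring carbon as its two neighbours and carries no substituent. The three ring carbons between N8 and the substituted carbon next to C7 each bear a hydrogen. The dimethoxymethyl group is one carbon with a hydrogen and two methoxy groups, and none of its bonds is among those that change. Along the connected path, N8 and N9 stand four bonds apart, through C7, N2 and N3.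

One bond forms, N8-N9, and no bond breaks. C7-N2, a single bond in the reactant as drawn, gains double-bond character. N2-N3 and N3-N9, drawn as double bonds of the azide, become bonds of the new ring. The product is an isomer of the reactant with a new five-membered ring of one carbon and four nitrogens, fused to the pyridine ring through the shared atoms C7 and N8; N8 now bears three ring bonds, and the product carries no formal charges.

Both barriers are electronic energies in the gas phase, counted from the reactant at its lowest located minimum, on geometries from B3LYP-D3(BJ)/def2-SVP. This step's barrier reads 20.3 kcal/mol at B3LYP-D3(BJ)/def2-SVP and 19.9 kcal/mol at ωB97M-V/def2-TZVP, a move by -0.4 kcal/mol. Of its class 355 steps are computed alike: for them that move has a median of -0.4 kcal/mol, and eight of ten lie between -1.0 kcal/mol and +0.8 kcal/mol: this step lies inside that span. Between B3LYP-D3(BJ)/def2-SVP and ωB97M-V/def2-TZVP the class's median move is small, -0.4 kcal/mol: on a next step of this class computed alike it is the allowance that counts: 1.2 kcal/mol around the barrier at B3LYP-D3(BJ)/def2-SVP with the median added, as in eight of ten or more of these steps. For this step too the sum came within the allowance: 19.9 kcal/mol, 0.0 kcal/mol from its barrier at ωB97M-V/def2-TZVP.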